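I start with `O=C1CCON1`, labelled `O=[C:4]1N[O:8][CH2:3][CH2:2]1`. It is a ring of five atoms as drawn. C4 is the carbonyl carbon. It carries the outside oxygen, the nitrogen and the methylene C2. C2 is joined to the methylene C3. C3 is joined to O8. O8 is joined to the nitrogen, and the nitrogen leads back to C4.

Now the products: `[CH2:3]=[CH2:2]` and `O=[C:4]1N[O:8]1`. The two methylene carbons leave as one molecule. I read the bonds off one by one. C2-C4 breaks. C3-O8 breaks. C4-O8 forms, and with the nitrogen it closes a ring of three atoms as drawn. C3-C2 rises to a double bond. I write the whole step down as `O=[C:4]1N[O:8][CH2:3][CH2:2]1>>[CH2:3]=[CH2:2].O=[C:4]1N[O:8]1`.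

At the saddle point the reacting atoms C2, C3, O8 and C4 form a ring of four atoms. The saddle point and the minima on both sides were optimised at B3LYP-D3(BJ)/def2-SVP. Every other level here is a single point on those structures.

Now I need energies, and I fix the convention once: energies are given in electronic energy at B3LYP-D3(BJ)/def2-SVP in the gas phase, unless something else is named, and a barrier is counted from the minimum at the reactant end of the path.

How high is the climb out of the reactant minimum? And where does the product side end up? For the climb the calculation finds a barrier in electronic energy above the minimum at the reactant end of the path at B3LYP-D3(BJ)/def2-SVP in the gas phase that comes to 87.2 kcal/mol. Across the step I get a reaction energy of 48.6 kcal/mol in electronic energy between the minima at the two ends of the path at B3LYP-D3(BJ)/def2-SVP in the gas phase.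

What happens to these two numbers when the dispersion term is left out? Then the step has a barrier in electronic energy above the minimum at the reactant end of the path at B3LYP/def2-SVP//B3LYP-D3(BJ)/def2-SVP in the gas phase that comes to 87.2 kcal/mol. Across the step it has a reaction energy of 47.3 kcal/mol in electronic energy between the minima at the two ends of the path at B3LYP/def2-SVP//B3LYP-D3(BJ)/def2-SVP in the gas phase. For the barrier, at B3LYP-D3(BJ)/def2-SVP, in electronic energy, the D3(BJ) dispersion term moves the barrier, counted from the minimum at the reactant end of the path, by 0.0 kcal/mol, which counts as about the same.

What does the third level say on the same structures? There I find a barrier in electronic energy above the minimum at the reactant end of the path at M06-2X/def2-TZVP//B3LYP-D3(BJ)/def2-SVP in the gas phase that comes to 89.3 kcal/mol. The step comes with a reaction energy of 46.6 kcal/mol in electronic energy between the minima at the two ends of the path at M06-2X/def2-TZVP//B3LYP-D3(BJ)/def2-SVP in the gas phase. Set against the level of the geometry, going from B3LYP-D3(BJ)/def2-SVP to M06-2X/def2-TZVP//B3LYP-D3(BJ)/def2-SVP, in electronic energy in the gas phase, raises the barrier, counted from the minimum at the reactant end of the path, by 2.1 kcal/mol.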